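`C/[N:9]=[N+:8](\C)[N-:4]C(=O)C(F)(F)F.c1csc([C:5]#[CH:6])c1`

Start at the reactant end of the path, with the two molecules as drawn. One is a chain of three nitrogens, N9, N8 and N4. N9 carries a methyl group and is joined to N8 by a double bond. N8 carries the second methyl group and the formal positive charge. N4 carries the formal negative charge and a trifluoroacetyl group. The other molecule is a terminal alkyne: C5 and C6 are joined by a triple bond, C6 carries the one hydrogen, and C5 carries a thiophene ring, attached at the ring carbon next to sulfur. Written out, the step is `C/[N:9]=[N+:8](\C)[N-:4]C(=O)C(F)(F)F.c1csc([C:5]#[CH:6])c1>>C[N:9]1[N:8](C)[N:4](C(=O)C(F)(F)F)[CH:6]=[C:5]1c1cccs1`.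

As drawn, from left to right, this step is a 1,3-dipolar cycloaddition of an azimine to an alkyne.

Now count what has to change. Two bonds form: N9-C5 and N4-C6. Each end of the nitrogen chain takes one end of the alkyne: N9 takes the carbon with the thiophene ring, N4 the carbon with the hydrogen. The drawn product has a five-membered ring of N9, N8, N4, C6 and C5. In that ring C5 and C6 are joined by a double bond, where the alkyne had a triple bond, and N9-N8 drops to a single bond. Both methyl groups stay on their nitrogens, the thiophene ring stays on C5, and the trifluoroacetyl group stays on N4. The formal charges of the chain are gone in the drawn product.

The drawing leaves open how high the pass is and where along the path it lies. Throughout, energies are given in electronic energy at B3LYP-D3(BJ)/def2-SVP in the gas phase, unless something else is named, and a barrier is counted from the complex of the two partners. As for the bonds, the charges are IAO charges and the bond orders are of Wiberg's kind, in the IAO basis.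

Look at the pairs N9 and C5, N4 and C6. In the calculation, at 1% of the stretch of the path in which the bonds change the electronic energy at B3LYP-D3(BJ)/def2-SVP in the gas phase is 8.0 kcal/mol above the complex of the two partners, with N9-C5 at 2.68 Å (bond order 0.05), N4-C6 at 2.50 Å (0.07).

Where does the transition state lie? The transition state comes at 40% of the stretch of the path in which the bonds change. Judged by how far the bond changes have come, the transition state is early.

How high is that pass? The calculation gives a barrier of 15.5 kcal/mol in electronic energy above the complex of the two partners at B3LYP-D3(BJ)/def2-SVP in the gas phase, and right beside it stands a barrier of 19.1 kcal/mol in electronic energy above the complex of the two partners at ωB97M-V/def2-TZVP//B3LYP-D3(BJ)/def2-SVP in the gas phase.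

The path has a single stage.

Take N9-C5 and N4-C6 once more. Past the barrier, at 98% of the stretch of the path in which the bonds change the electronic energy at B3LYP-D3(BJ)/def2-SVP in the gas phase is 27.6 kcal/mol below the complex of the two partners, with N9-C5 at 1.55 Å (bond order 0.97), N4-C6 at 1.49 Å (0.96). The point at 98% of that stretch is not the path's end: its energy stands 28.9 kcal/mol above the minimum at the product end of the path. For the step as a whole, the calculation finds a reaction energy of -56.5 kcal/mol in electronic energy between the minima at the two ends of the path at B3LYP-D3(BJ)/def2-SVP in the gas phase.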